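Which bonds have to be made and broken in `[CH:2]#[N+:7][NH-:8].c1ccc([C:4]#[CH:3])nc1>>c1ccc(-[c:4]2[cH:2][n:7][nH:8][cH:3]2)nc1`? As drawn, from left to right, this step is a 1,3-dipolar cycloaddition of a nitrile imine to an alkyne.

Two new bonds have to be made, C2-C4 and N8-C3, and every atom of both reactants stays in the product.

What does the first molecule bring? `[CH:2]#[N+:7][NH-:8]` is a nitrile imine, a chain of three heavy atoms: C2, N7 and N8. C2 carries one hydrogen and is joined to N7 by a triple bond. N7 bears the formal positive charge. N8 carries one hydrogen and bears the formal negative charge. Each end of the chain has hydrogen as its one substituent.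

What does the second molecule bring? `c1ccc([C:4]#[CH:3])nc1` is an alkyne on a pyridine ring. C3 is the terminal alkyne carbon and carries one hydrogen. C4 is the internal alkyne carbon and carries the pyridine ring, attached through the ring carbon next to the ring nitrogen.

Which end meets which? C2, the carbon of the nitrile imine, bonds to C4, the alkyne carbon that bears the pyridine ring: C2-C4 forms. N8 bonds to the terminal alkyne carbon: N8-C3 forms.

What becomes of the bonds already there? All of them stay as links between the same atoms. C2-N7 and C4-C3, both triple as drawn, end as bonds of the new ring, and N7-N8 stands in that ring as well.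

What is new in the product? `c1ccc(-[c:4]2[cH:2][n:7][nH:8][cH:3]2)nc1` is neutral and holds a five-membered pyrazole ring. N8 keeps its hydrogen, C2 and C3 bear one hydrogen each, and C4 bears the pyridine ring.

Geometries from B3LYP-D3(BJ)/def2-SVP; on them electronic energies in the gas phase, barriers from the separated molecules. This step's barrier is 3.9 kcal/mol at B3LYP-D3(BJ)/def2-SVP and 6.4 kcal/mol at B3LYP-D3(BJ)/def2-TZVP: it moves by +2.5 kcal/mol. Of its class 103 steps are computed alike: for them that move has a median of +2.5 kcal/mol, and eight of ten lie between +2.0 kcal/mol and +3.6 kcal/mol: this step lies inside that span. What to allow for on a next step of this class computed alike: 1.1 kcal/mol around the barrier at B3LYP-D3(BJ)/def2-SVP with the class's median added, as in eight of ten or more of these steps. Held against this step: the sum, 6.4 kcal/mol, lies 0.0 kcal/mol from the barrier at B3LYP-D3(BJ)/def2-TZVP, 6.4 kcal/mol: inside the allowance.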